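`[C@H]1(CO)O[C@H]([C@@H]([C@@H]1O)O)n1c(cc(=O)[nH]c1=O)[C:9]#[CH:6].Fc1ccc(C[N:2]=[N+:5]=[N-:7])cc1`

What barrier, and what lengths for the forming bonds C6-N2 and C9-N7 in the transition structure, belong to the step `[C@H]1(CO)O[C@H]([C@@H]([C@@H]1O)O)n1c(cc(=O)[nH]c1=O)[C:9]#[CH:6].Fc1ccc(C[N:2]=[N+:5]=[N-:7])cc1>>c1c(=O)[nH]c(=O)n(c1-[c:9]1[cH:6][n:2](Cc2ccc(F)cc2)[n:5][n:7]1)[C@@H]1O[C@H](CO)[C@@H](O)[C@H]1O`?

The forecaster thought that the azide and the alkyne would both have to bend. It reasoned that this bending would set the barrier of a simple alkyl azide with a terminal alkyne. It argued that the uracil ring would activate this alkyne moderately as an acceptor, and that this would help the azide's donor interaction somewhat. It expected dispersion and polar contacts between the fluorobenzyl ring, the uracil and the sugar hydroxyl groups to bring the electronic value down further. The forecaster reasoned that C6 would be the more electrophilic alkyne carbon. It reasoned that N2 would carry a large share of the azide's donor orbital, so that C6-N2 should be the shorter forming bond. It expected C9-N7 to be the longer one, at the carbon that carries the ring. The forecaster had the drawings, the changing bonds, the method and the questions, but no number.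

The drawing shows a cycloaddition of an azide to a terminal alkyne that gives the 1,4-triazole.

The substrate carries its alkyne on the uracil ring, next to the ring nitrogen that bears the sugar. In the reactants C6 is the terminal alkyne carbon and C9 is the alkyne carbon joined to that ring. The fluorobenzyl azide has a methylene group between N2 and the fluorinated benzene ring, and N7 is the end nitrogen of the azide. In the product C6-N2 and C9-N7 are new bonds, and a triazole ring holds C9, C6, N2, N5 and N7.

Behind structures and energies stands OrbMol v2, which is a neural network potential. The potential imitates ωB97M-V/def2-TZVPD. A small network taught on similar steps at the potential's target DFT level corrected geometries and energies alike.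

Counting starts at the separated molecules, with gas-phase electronic energy.

The step comes with a -77.3 kcal/mol reaction energy between the separated, relaxed molecules of the two sides. The reactants face an 11.6 kcal/mol barrier. The blind forecast of 18.0 kcal/mol for the barrier lies 6.4 kcal/mol over the calculated value. The barrier rests on one starting conformer.

Next comes the bonding at the saddle point. GFN2-xTB gave charges and Wiberg bond orders. The forming bonds appear as C6-N2 with a bond order of 0.29 at the saddle and C9-N7 with a bond order of 0.21. Within the alkyne and azide units the transition state has C6-C9 with a bond order of 2.52, N2-N5 with a bond order of 1.45 and N5-N7 with a bond order of 2.15.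

Now the lengths. In the product the calculation finds C6-N2 of length 1.34 Å at the product end of the path and C9-N7 measuring 1.36 Å at the product end. At the transition state the optimised structure has C6-N2 measuring 2.06 Å at the saddle point. The guess of 2.10 Å for C6-N2 is 0.04 Å longer than the calculated value. At the carbon joined to the uracil ring the same structure shows a C9-N7 distance of 2.24 Å at the transition state. The guess of 2.22 Å for C9-N7 is 0.02 Å shorter than the calculated value.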